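Question: for the step `c1c(Cn2c(CC(CC)(CC)[CH2:1])nc3c2cccc3)ccc(c1)Cl.O=C([CH:8]=[CH2:6])OC>>CCC(CC)([CH2:1][CH2:6][CH:8]C(OC)=O)Cc1nc2ccccc2n1Cc1ccc(Cl)cc1`, which bonds change, what does the transition state look like, and how large is the barrier?

Answer: In the substrate, C1 is a methylene carbon that carries the unpaired electron. It is bonded to a quaternary carbon, which bears two ethyl groups and a methylene link to a benzimidazole ring, and a nitrogen of that ring carries a benzyl group with a chlorine on its benzene ring. In the methyl acrylate, C6 is the terminal methylene carbon of the alkene, and C8, its partner in the double bond, bears the ester group. Comparing the two drawn sides, C1-C6 forms and C6-C8 turns into a single bond. In the product the unpaired electron sits on C8, next to the ester group.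

The change drawn is an attack of a carbon radical on an alkene bearing an acceptor group.

The drawings leave the geometry and the energy open. How far apart are C1 and C6 in the transition state? How much has the alkene bond stretched there? The optimised transition state has C1-C6 measuring 2.33 Å in the transition structure, alongside C6-C8 at 1.35 Å in the transition state. For comparison, the calculation returns a C6-C8 distance of 1.33 Å at the reactant end of the path, and also C6-C8 at 1.48 Å at the end of the path with C1-C6 at 1.54 Å at the end of the path.

What is the barrier, and how much energy does the step release? For the energies, values are gas-phase electronic energy, counted from the partners' complex. Both energies and geometries stem from OrbMol v2, which is a neural network potential. The addition of C1 to C6 has a barrier of 3.2 kcal/mol. For the whole step, the computation yields a reaction energy of -30.0 kcal/mol, between the path's two minima. A single conformer and arrangement of the partners was followed, and a lower one may exist. The potential was built to copy ωB97M-V/def2-TZVPD.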